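`Oc1ccc([C@H:3]([CH2:9][CH:5]=[CH2:6])[CH:7]=[CH2:8])cc1>>Oc1ccc(/[CH:3]=[CH:7]\[CH2:8][CH2:6][CH:5]=[CH2:9])cc1`

`c1ccc(O[C@@H:3]([CH2:9][CH:5]=[CH2:6])[CH:7]=[CH2:8])cc1>>c1ccc(O/[CH:3]=[CH:7]\[CH2:8][CH2:6][CH:5]=[CH2:9])cc1`

Taken from left to right as drawn, each of the two reactions is a Cope rearrangement.

In both the 4-hydroxyphenyl member and the phenoxy member, the same six carbon atoms change their bonds: C3, C5, C6, C7, C8 and C9. On the left-hand side of each reaction, C3 bears one hydrogen, the group that varies, a vinyl unit made of C7 and C8, and an allyl unit made of C9, C5 and C6, with double bonds at C7-C8 and C6-C5. On the right-hand side stands an open chain that runs from C3 through C7, C8, C6 and C5 to C9. The bond C6-C8 forms and the bond C9-C3 breaks. C3-C7 rises to a double bond and C5-C9 rises to a double bond. C7-C8 drops to a single bond and C6-C5 drops to a single bond. The group that varies stands on C3 on both sides, directly on an atom whose bonds change. In the 4-hydroxyphenyl member a ring carbon is bound to C3, and the hydroxy oxygen sits on the opposite ring carbon, away from the atoms whose bonds change. In the phenoxy member the oxygen itself is bound to C3 and links it to the ring.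

Reaction energies are ranked with their signs, the more negative being the lower, and not ranked at 1.0 kcal/mol or less apart; the four numbers rest on the structures optimised at B3LYP-D3(BJ)/def2-SVP; the four reaction energies are electronic energies, computed for the gas phase; both reaction energies are defined alike: the difference between the reactant and the product, each at its lowest located minimum, with the left-hand side subtracted.

At B3LYP-D3(BJ)/def2-SVP, -4.8 kcal/mol is computed as the reaction energy of the 4-hydroxyphenyl member, -3.9 kcal/mol as that of the phenoxy member; with a difference of 0.9 kcal/mol no lower member is named.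

Taken at B3LYP-D3(BJ)/def2-TZVP, the reaction energy is -4.1 kcal/mol in the 4-hydroxyphenyl member's case and -2.9 kcal/mol in the phenoxy member's: the 4-hydroxyphenyl member is lower in reaction energy by 1.2 kcal/mol.

The phenoxy member's reaction energy less the 4-hydroxyphenyl member's equals the energy of an exchange on paper, in which the phenoxy member's reaction runs forwards and the 4-hydroxyphenyl member's backwards.

Between B3LYP-D3(BJ)/def2-SVP and B3LYP-D3(BJ)/def2-TZVP the shifts in reaction energy are +0.7 kcal/mol for the 4-hydroxyphenyl member, +1.0 kcal/mol for the phenoxy member; that takes the difference from +0.9 kcal/mol to +1.2 kcal/mol: a change of 0.3 kcal/mol.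

From 192 reactions of this class 249 pairs were formed and counted: by size, reaction energies shift by 0.5 kcal/mol in the median and differences change by 0.5 kcal/mol; eight in ten differences change by no more than 0.9 kcal/mol; for the 184 pairs that can be ranked at B3LYP-D3(BJ)/def2-SVP, the ranking at B3LYP-D3(BJ)/def2-TZVP is the same in 166, reversed in none and too close to call in 18; the pairs counted for the class include this pair.

If a further pair from the class is to be judged, no correction is applied: the difference at B3LYP-D3(BJ)/def2-SVP is taken over at B3LYP-D3(BJ)/def2-TZVP, and eight times out of ten that misses by 0.9 kcal/mol or less; in 166 of the 184 ranked pairs the lower member stays the same; single reaction energies are shifted no more than differences in this class: 0.5 kcal/mol against 0.5 kcal/mol in the median; whether either level is right in itself, these counts do not say.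

For this pair the rule is off by 0.3 kcal/mol, a miss within the 0.9 kcal/mol that covers eight pairs in ten; no ranking can be given at B3LYP-D3(BJ)/def2-SVP; at B3LYP-D3(BJ)/def2-TZVP the 4-hydroxyphenyl member is the lower.

How often such an estimate holds was counted on some computed cases of the class; for further cases it may hold less often.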